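`O=[N+]([O-])c1cccc([C:5]2=[C:9](Cl)[CH2:7][O:8][C:3](=O)[CH2:1]2)c1>>O=[C:3]=[O:8].O=[N+]([O-])c1cccc([C:5](=[CH2:1])[C:9](Cl)=[CH2:7])c1`

`CO[C:5]1=[C:9](Cl)[CH2:7][O:8][C:3](=O)[CH2:1]1>>CO[C:5]([C:9](Cl)=[CH2:7])=[CH2:1].O=[C:3]=[O:8]`

The two reactions drawn here belong to one class: read from left to right, each is a retro-hetero-Diels-Alder loss of carbon dioxide from a 3,6-dihydro-2-pyranone to a diene.

What stays the same in both reactions is the ring: six atoms, running from C1 through C3, O8, C7 and C9 to C5 and back to C1. C3 is the carbonyl carbon of a cyclic ester, with O8 as its ring oxygen, while C1 and C7 are methylene carbons. C5 and C9 are joined by the ring's one carbon-carbon double bond, and C9 carries a chlorine atom in both molecules. Two ring bonds break, C1-C3 and C7-O8, and no new bond between atoms forms. C3 and O8 leave the ring as carbon dioxide: O8-C3 rises to a double bond, beside the carbonyl oxygen already on C3. The four remaining carbons stay in one chain, where C1-C5 rises to a double bond, C9-C7 rises to a double bond and C5-C9 drops to a single bond. The second product is an open diene with methylene ends at C1 and C7 and the chlorine on C9. The one group that is changed sits on C5. In the 3-nitrophenyl member, C5 carries a benzene ring bearing a nitro group; in the methoxy member, C5 carries the oxygen of a methoxy group. C5 is no end of either breaking bond: it is bonded directly to C1, an end of C1-C3, and it is one of the two inner carbons of the diene.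

Which barrier is the lower is said only for gaps over 1.0 kcal/mol; both levels are asked on one set of geometries, optimised at B3LYP-D3(BJ)/def2-SVP; electronic energy and the gas phase hold for every barrier here; the two barriers have one kind of zero: the reactant at its lowest located minimum. The barriers at B3LYP/def2-SVP are 41.5 kcal/mol for the 3-nitrophenyl member and 33.3 kcal/mol for the methoxy member: the two lie 8.2 kcal/mol apart, and the methoxy member has the lower barrier. At B3LYP-D3(BJ)/def2-SVP the barrier is 39.9 kcal/mol for the 3-nitrophenyl member and 32.5 kcal/mol for the methoxy member: the two lie 7.4 kcal/mol apart, and the methoxy member has the lower barrier. From B3LYP/def2-SVP to B3LYP-D3(BJ)/def2-SVP the 3-nitrophenyl member's barrier moves by -1.6 kcal/mol and the methoxy member's by -0.8 kcal/mol; the methoxy member's barrier less the 3-nitrophenyl member's makes a gap of -8.2 kcal/mol before the change and of -7.4 kcal/mol after, a move of 0.8 kcal/mol. Taking the counted pairs of the class together, 387 pairs of 306 reactions, by size, the median move is 0.9 kcal/mol for a barrier and 0.4 kcal/mol for a gap, and eight gaps of ten move by 1.0 kcal/mol or less; of the 253 pairs whose gap is called at B3LYP/def2-SVP, the order is kept at B3LYP-D3(BJ)/def2-SVP by 236, turned round by none and too close to call for 17; the count holds this pair too. For a further pair of this class, carry the gap over from B3LYP/def2-SVP to B3LYP-D3(BJ)/def2-SVP unchanged and allow 1.0 kcal/mol, which covers eight cases of ten; the barriers themselves move at least twice as far: 0.9 kcal/mol in the median against 0.4 kcal/mol; the 1.0 kcal/mol comes from the spread of the gaps' moves and holds nothing of the error of either level. Here the gap moves by 0.8 kcal/mol and so lies within the 1.0 kcal/mol that eight of ten keep; the order of the two holds, with the methoxy member the lower at B3LYP/def2-SVP as at B3LYP-D3(BJ)/def2-SVP.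

How often such an estimate holds was counted on some computed cases of the class; for further cases it may hold less often.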